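A: How high is the barrier of this step? `O=C(C[C@]1([OH:4])CC[C@H](Cc2ccccc2)CC1)Nc1ccc2[nH]c(=O)oc2c1.CC(C)[C:9](=O)[n+:3]1ccc(N2CCCC2)cc1.CC(C)C(=O)[O-:1]>>CC(C)[C:9](=O)[O:4][C@]1(CC(=O)Nc2ccc3[nH]c(=O)oc3c2)CC[C@@H](Cc2ccccc2)CC1.CC(C)C(=O)[OH:1].c1c[n:3]ccc1N1CCCC1`

B: What kind of step does that drawing show?

A: The drawing shows an acyl transfer from an acyl pyridinium ion to an alcohol, with a carboxylate taking the proton.

B: Which bonds have to change?

A: O4-C9 forms and C9-N3 breaks, both at the carbonyl carbon C9. H4-O1 forms and O4-H4 breaks, both at the hydrogen H4. The drawing places all four in the same step.

B: What stands on the reacting atoms?

A: C9 carries an isopropyl group and the carbonyl oxygen. N3 is the positively charged nitrogen of a pyridine ring, and that ring has a pyrrolidine on the carbon opposite N3. O1 is a carboxylate oxygen of the isobutyrate, which carries the negative charge as drawn. O4 is the hydroxyl oxygen of the substrate, on a ring carbon that bears no hydrogen: that carbon has two ring neighbours and a side chain with an amide group.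

B: And the rest of the substrate?

A: Its cyclohexane ring also carries a benzyl group, and the amide nitrogen bears a benzoxazolone ring system. Neither group holds a bond that changes.

B: What do the products look like?

A: There is an ester on O4, the neutral acid with the former H4 on O1, and the neutral pyrrolidinopyridine, whose N3 bears no acyl group.

B: At the transition state, how near are O4 to C9 and O1 to H4?

A: The optimised structure has O4-C9 of length 1.78 Å at the saddle point and H4-O1 at 1.09 Å at the saddle point. Beside these stand O4-C9 at 1.33 Å at the product end and H4-O1 at 0.97 Å at the product end of the path.

B: And the two bonds that break?

A: One has C9-N3 at 1.47 Å at the reactant end against C9-N3 at 1.59 Å in the transition structure. The other has an O4-H4 length of 0.99 Å in the path's first minimum against O4-H4 at 1.39 Å in the transition state. GFN2-xTB provided the Wiberg bond orders. The forming bonds have an O4-C9 bond order of 0.49 in the transition state and an H4-O1 bond order of 0.60.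

B: And the breaking ones?

A: They show a C9-N3 bond order of 0.73 and an O4-H4 bond order of 0.22.

B: Back to the opening question: how high is it?

A: Energies are gas-phase electronic energy, measured from the minimum at the start of the path; at the start of the path the molecules lie together as a single complex. The energies and geometries are those of a neural network potential named OrbMol v2. The potential was fitted to ωB97M-V/def2-TZVPD. A small network taught on similar steps at the potential's target DFT level corrected each electronic energy. The calculation gives a 16.5 kcal/mol barrier. Only one starting conformer and arrangement of the partners was followed.

B: Where does the step finish?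

A: The step closes with a -12.6 kcal/mol reaction energy, between the path's two minima, with the products together as one complex. Zero-point energy is not part of the electronic energies, while a hydrogen moves in this step. The drawing leaves out a hydrogen bond from a hydrogen on nitrogen that stays on its atom to an oxygen (two bonds from O1), present at all three points. At the end of this path the pyridine has left the carbon; a shallow tetrahedral adduct on the way is not ruled out at the reference level.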